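In the reactant `C=[C:1](/[N:9]=[N:5]/C)[C:3](C)=O` the carbon C1 carries three groups: a terminal methylene group joined to it by a double bond, the azo nitrogen N9, and the acetyl carbon C3. C3 bears a methyl group and the carbonyl oxygen. N9 is doubly bonded to N5, and N5 bears a methyl group. In the product `C=[C-:1]/[N+:9](=[N:5]/C)[C:3](C)=O` the acetyl group stands on N9, which is drawn with a positive formal charge, and C1 is drawn with a negative formal charge. Two bonds change as drawn: C3-N9 forms and C3-C1 breaks. C1, N9 and C3 are the reacting atoms, so the acetyl carbon passes through a ring of three atoms on its way from carbon to the neighbouring nitrogen.

From the structures alone a forecaster expected a product of high energy, with a negative charge on C1 that it mistakenly thought would find no support from the groups around it (the neighbouring positive N9 does give that charge some support, as in an ylide). The forecaster reasoned that the transition state should therefore lie toward the product side. It reasoned that the lone pair of N9 would attack the carbonyl carbon C3, helped by the carbonyl oxygen taking up electron density. The forecaster thought that the new bond to nitrogen would be built while the old bond to C1 still held, and that the cleavage would be the costly part and would come afterwards. The forecaster held that such uneven timing should make the path read as two stages through one saddle point. It expected a high barrier, since in its view both charges would be poorly supported and the bridging arrangement would be costly.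

Following the path calls for two conventions. On the energies, barriers are counted from the minimum at the reactant end of the path; unless something else is named they are given in electronic energy, in the gas phase, at B3LYP-D3(BJ)/def2-SVP. On the bonds, by bond order is meant the Wiberg bond order in the IAO basis.

The thing to look at on the reactant side is the distance between the acetyl carbon and the nitrogen, set beside the bond that still holds the acetyl group on carbon: 25% into the stretch of the path in which the bonds change, the electronic energy at B3LYP-D3(BJ)/def2-SVP in the gas phase stands at 26.1 kcal/mol above the minimum at the reactant end of the path; C3-N9 is 2.13 Å long (bond order 0.06), C3-C1 is 1.57 Å long (0.87). The next thing to locate is the top of the path, and the calculation gives that the transition state comes at 73% of the stretch of the path in which the bonds change. On that position, the blind forecast that the transition state would be late holds: judged by how far the bond changes have come, the transition state is late. The height of this point is, by the calculation, a barrier of 55.6 kcal/mol in electronic energy above the minimum at the reactant end of the path at B3LYP-D3(BJ)/def2-SVP in the gas phase. With the same geometries, the second level of theory gives a barrier of 62.2 kcal/mol in electronic energy above the minimum at the reactant end of the path at ωB97M-V/def2-TZVP//B3LYP-D3(BJ)/def2-SVP in the gas phase. On the height, the blind forecast of 45.0 kcal/mol for the barrier in electronic energy above the minimum at the reactant end of the path at B3LYP-D3(BJ)/def2-SVP in the gas phase came out 10.6 kcal/mol too low.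

How do the two bonds share the way? The calculation finds that C3-N9 reaches half of its change at 62% of the stretch of the path in which the bonds change, and that C3-C1 reaches half of its change at 68% of that stretch. On the sequence, the blind forecast that C3-N9 would change before C3-C1 along the path has the numbers leaning in its favour: they put C3-N9 ahead, though not by enough on every measure for a firm call. On the shape of the path, the forecast that the path would run in two stages does not hold: along the path the bonds change in one stage.

What remains is the product end, where the acetyl group sits on nitrogen and C1 is left with its formal charge: 100% into the stretch of the path in which the bonds change, the electronic energy at B3LYP-D3(BJ)/def2-SVP in the gas phase stands at 48.8 kcal/mol above the minimum at the reactant end of the path; C3-N9 is 1.54 Å long (bond order 0.79), C3-C1 is 2.21 Å long (0.10).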